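The rings `C[c:4]1[n:9][s:5][c:2](=O)[o:1]1` and `O=[c:2]1[o:1][c:4](-c2ccccc2Cl)[n:9][s:5]1` share one five-membered skeleton, with O1, C2, S5, N9 and C4 in sequence around it and a doubly bonded oxygen outside the ring on C2. They differ in one group, the one on C4: a methyl group in one member, a 2-chlorophenyl group in the other. Two ring bonds break in the step, C4-O1 and S5-C2. The drawn products are carbon dioxide, built from C2 and O1 with the outer oxygen, and a chain of C4, N9 and S5 in which C4-N9 is a triple bond. The varied group therefore sits directly on an atom that loses a bond.

From the structures, one would expect a methyl group on C4 to donate only weakly through its bonds and to do nothing for the developing triple bond. The forecaster reasoned that an aryl ring on C4 could spread the partial charge building at C4 and N9 as C4-O1 stretched. It reasoned that conjugation with the emerging linear dipole would lower both the transition state and the products relative to the closed ring. The ortho chlorine was expected to trim this help by twisting the ring and pulling electron density inductively. The forecaster concluded that the 2-chlorophenyl member would have the lower barrier. The forecaster expected only a small margin between the two, because the bond breaking would lie at the ring and conjugation would be only partly developed at the transition state.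

The level is ωB97M-V/def2-TZVP//B3LYP-D3(BJ)/def2-SVP in the gas phase and the energies are given in electronic energy, unless something else is named; a barrier is counted from the reactant at its lowest located minimum. The order of the pair: the blind forecast that the 2-chlorophenyl member would have the lower barrier holds: the barrier in electronic energy above the reactant at its lowest located minimum at ωB97M-V/def2-TZVP//B3LYP-D3(BJ)/def2-SVP in the gas phase for the methyl member, 40.1 kcal/mol, is higher than that for the 2-chlorophenyl member, 38.3 kcal/mol. The blind forecast of 1.5 kcal/mol for the gap by which the 2-chlorophenyl member would lie below the other, both barriers taken in electronic energy above the reactant at its lowest located minimum at ωB97M-V/def2-TZVP//B3LYP-D3(BJ)/def2-SVP in the gas phase, came out 0.3 kcal/mol too small, which counts as a hit. Read from one member to the other, the barrier in electronic energy above the reactant at its lowest located minimum at ωB97M-V/def2-TZVP//B3LYP-D3(BJ)/def2-SVP in the gas phase of the methyl member lies 1.8 kcal/mol above that of the 2-chlorophenyl member. A second pair of barriers stands beside these: the barrier in electronic energy above the reactant at its lowest located minimum at B3LYP-D3(BJ)/def2-SVP in the gas phase for the methyl member, 33.5 kcal/mol, is higher than that for the 2-chlorophenyl member, 31.0 kcal/mol.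

What does each transition state look like? By bond order is meant the Wiberg bond order in the IAO basis, by charge the IAO charge, at B3LYP-D3(BJ)/def2-SVP. The next bond to ask about is C4-O1, on the atom that carries the group, and S5-C2 is its partner in the same step. In the optimised structures, C4-O1 is further along than S5-C2 at the transition state of the methyl member, and C4-O1 is further along than S5-C2 at the transition state of the 2-chlorophenyl member. The transition state is late in both members. Across the pair, the two members are about the same in the mean share of their change in bond order that the two breaking bonds have made, the charge on C4, the charge on C2, the charge on O1 and the synchronicity, all at the transition state.

At the end of the step stand carbon dioxide and the chain of C4, N9 and S5. For the whole step, the reaction energy in electronic energy between the separate, relaxed molecules of the two sides at ωB97M-V/def2-TZVP//B3LYP-D3(BJ)/def2-SVP in the gas phase for the methyl member, 21.6 kcal/mol, is higher than that for the 2-chlorophenyl member, 17.9 kcal/mol. The atom at the other breaking bond is S5, joined to N9 in the ring. At this atom, the charge on S5 at the transition state of the 2-chlorophenyl member, 0.13 e, is more positive than that at the transition state of the methyl member, 0.07 e.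

Does the charge on S5 at the transition state go along with the barrier in this pair?

In this pair the lower barrier in electronic energy above the reactant at its lowest located minimum at ωB97M-V/def2-TZVP//B3LYP-D3(BJ)/def2-SVP in the gas phase goes with the more positive charge on S5 at the transition state.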